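`OC[CH2:10]/[CH:4]=[CH:6]\[CH:7]=[CH:11]/[CH:1]=[CH2:8]>>OC/[CH:10]=[CH:4]/[CH:6]=[CH:7]\[CH:11]=[CH:1]/[CH3:8]`

`C1CC([CH2:10]/[CH:4]=[CH:6]\[CH:7]=[CH:11]/[CH:1]=[CH2:8])C1>>C1CC(/[CH:10]=[CH:4]/[CH:6]=[CH:7]\[CH:11]=[CH:1]/[CH3:8])C1`

Read from left to right, both reactions drawn here are of one class: each is a [1,7]-sigmatropic hydrogen shift.

Same in both: a chain of seven carbons, running C10, C4, C6, C7, C11, C1, C8. In each reactant C10 is the saturated end of the chain, carrying H10, one further hydrogen and the varied group. C4-C6, C7-C11 and C1-C8 are drawn as double bonds, and C8 is a bare methylene end, which makes each reactant an open-chain triene. The bond changes are common to both reactions: H10-C10 breaks and H10-C8 forms, with H10 crossing from one end of the chain to the other. C4-C6, C7-C11 and C1-C8 each drop to a single bond, and C10-C4, C6-C7 and C11-C1 each rise to a double bond.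

The one change is the group on C10, directly on the atom that loses H10. The hydroxymethyl member has a hydroxymethyl group there, with its oxygen one carbon out from C10. The cyclobutyl member has a cyclobutyl group there, attached through one ring carbon. That group is a saturated ring of four carbons. No bond inside either group changes as drawn.

Both products are again open-chain trienes: C8 is now a methyl end carrying the former H10, and C10, still bearing its group, is an alkene carbon with one hydrogen.

The numbers compared are electronic energies in the gas phase; the geometries come from B3LYP-D3(BJ)/def2-SVP for both levels; for either member a barrier is the height above the reactant at its lowest located minimum; at 1.0 kcal/mol or less a gap counts as too close to call.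

The hydroxymethyl member's barrier stands at 28.6 kcal/mol and the cyclobutyl member's at 25.6 kcal/mol at M06-2X/def2-TZVP; between the two lies a gap of 3.0 kcal/mol, the cyclobutyl member being the lower.

The barriers at ωB97M-V/def2-TZVP are 29.6 kcal/mol for the hydroxymethyl member and 26.9 kcal/mol for the cyclobutyl member; the gap is 2.7 kcal/mol, and the lower barrier is the cyclobutyl member's.

Between M06-2X/def2-TZVP and ωB97M-V/def2-TZVP the two barriers move by +1.0 kcal/mol (the hydroxymethyl member) and +1.3 kcal/mol (the cyclobutyl member); the gap between the two, counted as the cyclobutyl member's barrier less the hydroxymethyl member's, changes from -3.0 kcal/mol to -2.7 kcal/mol, by 0.3 kcal/mol.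

Taking the counted pairs of the class together, 164 pairs of 66 reactions, barriers move by 1.4 kcal/mol in the median, gaps by 0.2 kcal/mol, each taken without its sign; in eight of ten pairs the gap moves by 0.4 kcal/mol at most; among the 97 pairs with a called gap at M06-2X/def2-TZVP the order is the same at ωB97M-V/def2-TZVP for 87, the other way round for none and too close to call for 10; the count takes in this pair too.

When a further pair of the class is taken up, the gap at M06-2X/def2-TZVP stands for the gap at ωB97M-V/def2-TZVP, give or take 0.4 kcal/mol in eight cases of ten; a single barrier is another matter: its median move, 1.4 kcal/mol, is at least twice the gap's, 0.2 kcal/mol; none of these numbers says how accurate either level is.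

Here the gap moves by 0.3 kcal/mol, which is within the allowance of 0.4 kcal/mol; the order of the two holds, with the cyclobutyl member the lower at M06-2X/def2-TZVP as at ωB97M-V/def2-TZVP.

How often such an estimate holds was counted on some computed cases of the class; for further cases it may hold less often.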